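`C[c:4]1[n:9][c:8](N)[c:1](C)[n:7]1C`

Bonds at stake, one to make and one to break: C8-C4 and N7-C4, in `C[c:4]1[n:9][c:8](N)[c:1](C)[n:7]1C>>C[C:4]1=[N:9][C:8]1(N)/[C:1](C)=[N:7]/C`. In this step a carbon-carbon bond forms, an aromatic carbon-nitrogen bond breaks, two aromatic carbon-nitrogen bonds become double bonds, an aromatic carbon-carbon bond becomes a single bond and an aromatic carbon-nitrogen bond becomes a single bond; the steps of its class, steps that start from one molecule, taken from two public data sets and computed anew, all share this pattern of bonds between the same elements. The sorting looks at the changing bonds and at which of them share an atom, at nothing beyond in the molecule; the members hold up to 9 non-hydrogen atoms.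

The reactant is a single neutral molecule, an imidazole: a five-membered aromatic ring running C4, N9, C8, C1, N7 and back to C4. C4 stands between the two ring nitrogens and carries a methyl group. C8 carries the amino group, C1 carries a methyl group, and N7 carries a methyl group. N9 has only its two ring neighbours, C4 and C8. C8 and C4 are not bonded in the reactant; N9 stands between them. N7-C4 breaks, which opens the five-membered ring, and C8-C4 closes a new ring across N9. C8-C1 drops to a single bond and C8-N9 drops to a single bond. N7-C1 rises to a double bond and C4-N9 rises to a double bond. The new ring in the product is a three-membered azirine made of C4, N9 and C8. C4 now bears its methyl group, C8 and N9. C8 now bears the amino group, C4, N9 and C1, all by single bonds. C1 and N7 now form an open-chain imine hanging from C8.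

Geometries from B3LYP-D3(BJ)/def2-SVP; on them electronic energies in the gas phase, barriers from the minimum at the reactant end of the path. +0.2 kcal/mol: by so much this step's barrier moves from B3LYP-D3(BJ)/def2-SVP, 99.7 kcal/mol, to ωB97M-V/def2-TZVP, 99.9 kcal/mol. Of its class 52 steps are computed alike: for them that move has a median of -1.4 kcal/mol, and eight of ten lie between -3.9 kcal/mol and +0.2 kcal/mol: this step lies at the upper edge of that span. Here the allowance outweighs the class's median move, -1.4 kcal/mol; take the barrier at B3LYP-D3(BJ)/def2-SVP of a next step computed alike and add the median of its class; the barrier at ωB97M-V/def2-TZVP should lie within 2.5 kcal/mol of that: the sum lay that near in eight of ten or more of the steps counted. With nothing added this step's barriers at B3LYP-D3(BJ)/def2-SVP and at ωB97M-V/def2-TZVP lie 0.2 kcal/mol apart; the sum with the median, 98.3 kcal/mol, is 1.6 kcal/mol off, within the allowance; for this one step adding the median widens the miss. This step is itself among the 52 steps counted.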